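Student: How high is the barrier when `CC(C)(CC#N)ON` falls apart into `C=C(C)C` and `N#CON`, and what does the transition state look like?

Let us begin with what a forecaster could see and what was hidden from it. It had the drawn structures, the list of bonds that change, the level of theory and the medium. It had no energy, no length and no bond order from the calculation.

Written with labels, the step is `C[C:3](C)([O:8]N)[CH2:5][C:1]#N>>C[C:3](C)=[CH2:5].N#[C:1][O:8]N`. C3 is the carbon that carries two methyl groups, the oxygen O8 and the methylene carbon C5. C5 in turn carries the cyano carbon C1, and O8 carries an amino group. In the step O8-C1 forms. C5-C1 breaks and C3-O8 breaks. C3-C5 rises to a double bond. The reacting atoms C3, O8, C1 and C5 close a ring of four atoms at the saddle point.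

From this the forecaster reasoned as follows. It thought that a ring of four atoms would be a cramped arrangement, and that the two bonds to be broken were strong ones. The barrier should therefore lie in the range of thermal four-centre eliminations, in the forecaster's view. The forecaster argued that the two methyl groups on C3 would steady the positive charge arising there as the carbon-oxygen bond stretches. It reasoned that the cyano carbon would accept O8 while the old bond of O8 was only partly gone. The forecaster judged that giving up two single bonds for one new single bond and one new pi bond would cost energy overall. It concluded that the transition state should be late, that C3-O8 should be strongly stretched there, and that O8-C1 should already be taking shape at a distance still well beyond that of a finished bond.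

Now to the calculation, geometry to begin with. The oxygen starts on C3, where the optimised reactant has C3-O8 at 1.44 Å at the reactant end of the path. The saddle point is reached with C3-O8 at 2.09 Å at the transition state. On this distance, the forecast of 2.10 Å for C3-O8 was 0.01 Å too long, which counts as a hit.

The next question is where the oxygen stands relative to its new partner. The same structure shows O8-C1 at 1.54 Å, and the bond ends with O8-C1 at 1.29 Å at the product end of the path. The blind forecast of 1.90 Å for O8-C1 at the transition state was 0.36 Å too long. The third bond of the ring is the one between the methylene carbon and the cyano carbon: it begins with C5-C1 at 1.46 Å at the reactant end of the path and is found with C5-C1 at 1.64 Å at the transition state.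

Lengths do not say directly how much of each bond is left, and bond orders serve for that; the bond orders are of Wiberg's kind, in the IAO basis and the charges are IAO charges, at B3LYP-D3(BJ)/def2-SVP. For the departing oxygen, C3-O8 has covered 69% of the way to its product bond order at the transition state. For the new bond, O8-C1 has covered 59% of the way to its product bond order, while C5-C1 has covered 29% of the way to its product bond order. The future double bond shows a C3-C5 bond order of 1.19. Over the whole ring, on average the three forming and breaking bonds stand at 52% of their change in bond order. As to the place of the saddle point along the path, the blind forecast that the transition state would be late does not hold: the saddle point is central.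

That leaves the energies, and a convention is needed for them: the level is M06-2X/def2-TZVP//B3LYP-D3(BJ)/def2-SVP in the gas phase and the energies are given in electronic energy, unless something else is named; a barrier is counted from the minimum at the reactant end of the path. Between the two ends the calculation finds a reaction energy in electronic energy between the minima at the two ends of the path at M06-2X/def2-TZVP//B3LYP-D3(BJ)/def2-SVP in the gas phase that comes to 30.5 kcal/mol. The height of the saddle point depends on the functional: keeping the structures of the saddle point and of the minima on both sides as B3LYP-D3(BJ)/def2-SVP gave them, the barrier in electronic energy above the minimum at the reactant end of the path in the gas phase is 66.7 kcal/mol at B3LYP-D3(BJ)/def2-SVP, 77.6 kcal/mol at ωB97M-V/def2-TZVP and 79.3 kcal/mol at M06-2X/def2-TZVP. Regarding this height, the blind forecast of 50.0 kcal/mol for the barrier in electronic energy above the minimum at the reactant end of the path at M06-2X/def2-TZVP//B3LYP-D3(BJ)/def2-SVP in the gas phase was 29.3 kcal/mol too low.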